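The bonds to make and break can be read from `C[B:1](C)[O:4][CH:8]=[CH2:3].CC[CH:2]=[O:6]>>CC[C@H:2]([CH2:3][CH:8]=[O:4])[O:6][B:1](C)C`: C3-C2 and B1-O6 form, and O4-B1 breaks. The step drawn here, read from left to right, is an aldol addition of a boron enolate to an aldehyde over a ring of six in which boron passes from the enolate's oxygen to the aldehyde's. On the left stand two molecules. The enolate, `[CH2:3]=[CH:8][O:4][B:1](C)C`, has a boron atom, B1, carrying two methyl groups and joined through O4 to C8, and C8 bears one hydrogen and a double bond to the methylene end C3. The aldehyde, `CC[CH:2]=[O:6]`, has C2 bearing one hydrogen, an ethyl group and a double bond to O6. On the right stands one molecule, `CC[C@H:2]([CH2:3][CH:8]=[O:4])[O:6][B:1](C)C`, with a chain running from C2 through C3 to C8. C3 is now a methylene group between C2 and C8. C3-C8 drops to a single bond, and C8-O4 rises to a double bond. C8, with one hydrogen on it, is the aldehyde carbon of the product, and O4 is its oxygen. O6-C2 drops to a single bond. O6 carries B1 with the two methyl groups. C2 holds four different groups: the ethyl group, a hydrogen, O6 and C3. It is a stereocentre in the product, drawn as one of its two mirror-image forms. Only the level of the energy changes: the geometries are those of B3LYP-D3(BJ)/def2-SVP; by reaction energy is meant the difference between the separate, relaxed molecules of the two sides; the comparison is of electronic energies in the gas phase. This step's reaction energy reads -24.8 kcal/mol at M06-2X/def2-TZVP and -25.8 kcal/mol at ωB97M-V/def2-TZVP; the shift is -1.0 kcal/mol. Among the 54 steps counted for this class, shifts run from -1.0 kcal/mol to -0.2 kcal/mol in eight cases of ten, with a median of -0.7 kcal/mol; among those counted, this step lies at the lower end of that span. With a further step of this class in hand, its reaction energy at M06-2X/def2-TZVP less 0.7 kcal/mol stands for the one at ωB97M-V/def2-TZVP, with a margin of 0.5 kcal/mol, that span's farthest reach from its median; it is the shift's spread that the margin measures: how near either level comes to the true value is another matter. Applied to this step, the rule turns -24.8 kcal/mol into -25.5 kcal/mol (less 0.7 kcal/mol), where ωB97M-V/def2-TZVP gives -25.8 kcal/mol, 0.3 kcal/mol away, inside the margin.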